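`O=C1CCC[CH:4]=[C:5]1F.C[C:6](=[O:1])[O:9][OH:3]>>O=C1CCC[C@H:4]2[C@:5]1(F)[O:3]2.C[C:6]([OH:1])=[O:9]` Which has come furthest at the transition state: the bond between the two oxygen atoms of the peracid group, or another of the bonds that form or break?

A six-membered ring ketone with a fluorine on its ring double bond meets a peracid; the products are an epoxide and a carboxylic acid. C4-O3, C5-O3 and H3-O1 form; O3-H3 and O3-O9 break. In the names used below, partner A is `O=C1CCC[CH:4]=[C:5]1F`, which bears C4 and C5, and partner B is `C[C:6](=[O:1])[O:9][OH:3]`, which bears O1, H3, O3, C6 and O9. In the calculation, at either end of the path the molecules lie side by side in one complex.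

Reactant end of the path, transition state, product end: in that order, the Wiberg orders (IAO basis, at B3LYP-D3(BJ)/def2-SVP) of the bonds that change: C4-O3 0.00, 0.37, 0.88; C5-O3 0.00, 0.26, 0.92; H3-O1 0.09, 0.20, 0.75; O3-H3 0.77, 0.66, 0.09; O3-O9 0.98, 0.48, 0.00; O9-C6 1.07, 1.34, 1.73; C4-C5 1.76, 1.37, 0.95; C6-O1 1.75, 1.56, 1.14. O3-O9 is the peroxide bond and O3-H3 joins the outer peroxide oxygen to its hydrogen; of the bonds that form or break, O3-O9, which breaks, has come furthest at the transition state, 51% of its change in bond order, and O3-H3, which breaks, least, 16%. Over the bonds that form or break (C4-O3, C5-O3, H3-O1, O3-H3 and O3-O9), and not over those that only change their order, the synchronicity at the transition state comes to 0.74; at 1 all of them would have gone through the same share of their change in bond order.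

Again reactant end, transition state, product end of the path: the named atoms' IAO charges, at B3LYP-D3(BJ)/def2-SVP, in e: C4 -0.14, -0.04, 0.06; C5 0.21, 0.31, 0.42; O3 -0.34, -0.39, -0.40; H3 0.35, 0.34, 0.35; O9 -0.17, -0.35, -0.49; C6 0.52, 0.52, 0.53; O1 -0.44, -0.50, -0.47. O9 is the peroxide oxygen bonded to the carbonyl carbon C6 of the acetyl group, and on the way to the transition state O9 has become more negative by 0.18 e: the largest such shift among the named atoms. C4 and C5 are the two alkene carbons of the ring, C5 bearing the fluorine next to the ketone group; partner A as a whole bears a net charge of +0.34 e at the transition state: it has given up that much negative charge to the other partner. Added up over the changing bonds that end at one atom, the Wiberg orders at the reactant end of the path, at the transition state and at the product end come to: O9 (O3-O9 and O9-C6): 2.05, 1.82, 1.73, at the transition state neither lowest nor highest by as much as 0.10.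

For the delivery of O3 to the alkene carbons the calculation gives a barrier in electronic energy above the separated molecules at ωB97M-V/def2-TZVP//B3LYP-D3(BJ)/def2-SVP in the gas phase that comes to 26.0 kcal/mol.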